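Two bonds have to be made in `CC[C:1]#[N+:4][S-:3].CC(C)(C)[C:7]#[CH:2]>>CC[c:1]1[n:4][s:3][c:7](C(C)(C)C)[cH:2]1`, C1-C2 and S3-C7, and none has to be broken. The step drawn here, read from left to right, is a 1,3-dipolar cycloaddition of a nitrile sulfide to an alkyne. The nitrile sulfide is a chain of three atoms: C1 carries an ethyl group and is joined by a triple bond to N4, which bears a formal positive charge, and N4 is joined to S3, which bears a formal negative charge. The alkyne is terminal: a triple bond joins C2, which carries one hydrogen, to C7, which carries a tert-butyl group. The hydrogen-bearing end of the alkyne goes to C1, and the tert-butyl end goes to S3. The product is an isothiazole, a five-membered ring that runs S3, N4, C1, C2, C7 and closes on S3. In its drawing the formal charges on N4 and S3 are gone, and C1-N4 and C2-C7 stand as ring bonds in place of triple bonds. Barriers are told in electronic energy, at B3LYP-D3(BJ)/def2-SVP; as its zero a barrier has the separated molecules; no structure was relaxed in a solvent model: each such model acts on the gas-phase geometries as they are. In the gas phase this step's barrier is 5.6 kcal/mol; in a conductor-like polarizable continuum model of acetonitrile it is 8.6 kcal/mol, and the shift is +3.0 kcal/mol. In the class as counted, 413 steps, the shifts centre on a median of +2.5 kcal/mol, with eight of ten inside +1.9 kcal/mol to +3.8 kcal/mol; this step is one of the counted; it lies within that span. Should a further step of the class come up, the barrier in the gas phase plus 2.5 kcal/mol serves as the estimate of the one in the conductor-like model of acetonitrile, plus or minus 1.3 kcal/mol (so far does the span reach from its median); the margin speaks of the shift alone and leaves open whether the continuum model is right; with 1.3 kcal/mol of margin on 2.5 kcal/mol, eight cases of ten share the sign of the shift, while its size runs from +1.9 kcal/mol to +3.8 kcal/mol. For the step at hand, 5.6 kcal/mol plus 2.5 kcal/mol gives 8.1 kcal/mol, while the conductor-like model of acetonitrile gives 8.6 kcal/mol, and that leaves 0.5 kcal/mol, inside the margin; the barrier in the gas phase, left as it is, lies 3.0 kcal/mol from the value computed in the conductor-like model of acetonitrile.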